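Question: for the rearrangement `C=[C:7]1C[N:8]1[N:3](O)[C:5](=O)O>>C=[C:7](C/[N:8]=[N:3]/O)[C:5](=O)O`, what did a forecast from the structures alone say about the barrier, the breaking bonds and the character of the transition state, and what does the calculation give?

On seeing the structures, the forecaster pictured a single four-centre shift of the carboxyl carbon from one nitrogen to a ring carbon. The forecaster reasoned that opening the three-membered ring would release energy. It reasoned that the new double bond between the two nitrogens would help as well. The forecaster mistakenly thought that the exocyclic methylene group should spread out whatever character builds up on the ring carbon; that carbon is vinylic, so a charge or radical left there by ring opening would lie in an orbital orthogonal to the π bond. It also thought that the carbonyl of the migrating group could steady the migrating carbon. Against these aids, the forecaster argued that a thermal shift through a ring of four atoms would carry an electronic penalty of its own, and it expected that penalty to keep the barrier from being small. On the look of the transition state, the forecaster reasoned that a strong release of energy should place it before the middle, but it judged that the need to build the new carbon-carbon bond during the bond breaking would keep it from standing very early. Its committed guess was a central transition state. For the lengths, the forecaster expected both breaking bonds to be clearly stretched. It expected the ring bond to be the longer of the two, because it thought that bond to be the weaker one.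

Now the structures themselves. In the reactant `C=[C:7]1C[N:8]1[N:3](O)[C:5](=O)O`, N3 bears a hydroxyl group and the carboxyl carbon C5, and it is bonded to the ring nitrogen N8. C7 is a member of the three-membered ring and bears the exocyclic methylene group. In the product `C=[C:7](C/[N:8]=[N:3]/O)[C:5](=O)O`, the ring is open. C5-N3 breaks, C7-N8 breaks, and C5-C7 forms. N3-N8 rises to a double bond. The four atoms C5, N3, N8 and C7 make up the ring of the transition state.

How do the three bonds stand at the saddle point? The calculation gives C5-N3 at 1.56 Å and C7-N8 at 1.68 Å and C5-C7 at 1.78 Å at the transition state. On the two breaking bonds: C7-N8 at the transition state, 1.68 Å, is longer than C5-N3, 1.56 Å. A word on definitions comes next: the charges are IAO charges and the bond orders are of Wiberg's kind, in the IAO basis, at B3LYP-D3(BJ)/def2-SVP on the data set's geometries. The calculation gives a C5-C7 bond order of 0.57 at the transition state and an N3-N8 bond order of 1.12. On how much of its change each bond shows: C5-N3 stands at 28% of its change in bond order, C7-N8 stands at 42% of its change in bond order, and C5-C7 stands at 60% of its change in bond order. Over the set, on average the three forming and breaking bonds stand at 43% of their change in bond order. The calculation also finds that C5-C7 is further along than C5-N3 at the transition state.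

How high is the barrier? On the convention: unless something else is named, an energy here is an electronic energy at B3LYP-D3/TZVP in the gas phase, and a barrier is counted from the reactant as the data set optimised it on its own. The energies are the RGD1 data set's own, at B3LYP-D3/TZVP; the set assigned the saddle point to this reaction with a trained classifier and reports no path followed from it at a DFT level; bond orders and charges are ours, at B3LYP-D3(BJ)/def2-SVP on the data set's geometries. The data set lists this step in the opposite direction: the side told here as the reactant is the one that it lists as the product, and the barrier told here is counted from the data set's own energies of the saddle point and of that side. The calculation gives a barrier of 72.9 kcal/mol in electronic energy at B3LYP-D3/TZVP in the gas phase (above the reactant as the data set optimised it on its own). For the two sides it gives a reaction energy of -46.5 kcal/mol in electronic energy at B3LYP-D3/TZVP in the gas phase (between the molecules of the two sides, each as the data set optimised it on its own). The back reaction has a 119.5 kcal/mol reverse barrier in electronic energy at B3LYP-D3/TZVP in the gas phase (above the product as the data set optimised it on its own).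

The verdicts, item by item. On the barrier: the blind forecast of 37.0 kcal/mol for the barrier in electronic energy at B3LYP-D3/TZVP in the gas phase (above the reactant as the data set optimised it on its own) came out 35.9 kcal/mol too low. On the character of the transition state: the blind forecast that the transition state would be central holds: the transition state is central. On the bond from the carboxyl carbon to nitrogen: the blind forecast of 1.90 Å for C5-N3 at the transition state came out 0.34 Å too long. On the ring bond: the forecast of 2.10 Å for C7-N8 came out 0.42 Å too long.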